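Exam question: for the reaction `C[C@H:9]1[CH2:1][C:5](c2ccccc2F)=[N:8]1>>C/[CH:9]=[N:8]\[C:5](c1ccccc1F)=[CH2:1]`, which bonds change and how high is the barrier?

Start with the groups at the reacting atoms. C9 bears a methyl group and one hydrogen, and it is the one stereocentre of the reactant. C1, bonded to C9, is a methylene carbon with two hydrogens. C5 bears a phenyl ring with fluorine on the ring carbon next to the point of attachment, and a double bond joins C5 to N8. N8 bears no substituent and is bonded to C9 by a single bond.

The ring of the reactant holds three carbons and one nitrogen. On the right of the arrow this ring is gone, and an open chain runs through the same atoms: C1, C5, N8, C9, in that sequence. The atoms are the same on both sides, so this is an isomerisation: nothing enters and nothing leaves.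

One bond breaks and none forms. C1-C9 breaks, the single bond between the methylene carbon and the carbon that bears the methyl group. C1 keeps its two hydrogens and C9 keeps its hydrogen and its methyl group, so each of them needs a further bond to its remaining ring neighbour. C1-C5 rises to a double bond. N8-C9 rises to a double bond. C5-N8 drops to a single bond.

The product as drawn therefore has two double bonds joined through the single bond C5-N8, with the methylene end at C1 and the methyl group on the far end at C9. C9 has three neighbours in the product, namely hydrogen, the methyl group and N8, so the stereocentre of the reactant is gone. The fluorinated phenyl ring stays on C5 throughout.

No structure was relaxed in a solvent: each number there rests on single points at the gas-phase geometries and is set against the gas phase; energies are electronic, at B3LYP-D3(BJ)/def2-SVP, the barrier counted from the minimum at the reactant end of the path; 0.5 kcal/mol or less counts as about the same.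

For this ring opening the calculation finds a barrier of 39.0 kcal/mol in the gas phase.

The conductor-like model raises the barrier by 0.1 kcal/mol in acetonitrile and raises it by 0.1 kcal/mol in toluene: both count as about the same as in the gas phase.

SMD raises the barrier by 1.0 kcal/mol in acetonitrile and raises it by 0.9 kcal/mol in toluene.

Between the conductor-like model and SMD the barrier differs most for acetonitrile: by 0.9 kcal/mol, SMD's being the higher.

By charge is meant the IAO charge.

The labelled atoms are, as drawn, the methylene carbon C1, the carbon C5 that bears the phenyl ring, the ring nitrogen N8 and the carbon C9 that bears the methyl group; C1-C9 breaks, C1-C5 and N8-C9 rise to double bonds, and C5-N8 drops to a single bond.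

At the transition state the labelled atoms bear about as much charge, signs aside, as at the reactant end of the path.

Of every 100 steps computed alike whose labelled atoms bear about as much charge, signs aside, at the transition state, acetonitrile in the conductor-like model lowers the barrier in 51, leaves it about the same in 33 and raises it in 16: this step is one of the 33 with about the same barrier; in SMD acetonitrile raises this step's barrier.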